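Notes to self on the four-atom fragmentation `C[CH:2]([C:5]#N)[C:9](O)(O)[OH:7]>>C[CH:2]=[C:9](O)O.N#[C:5][OH:7]`.

Start with what is drawn. In `C[CH:2]([C:5]#N)[C:9](O)(O)[OH:7]` the carbon C2 carries a methyl group, a hydrogen, the cyano group through C5, and C9. The carbon C9 carries three hydroxyl groups, and one of their oxygens is O7. The products are `C[CH:2]=[C:9](O)O` and `N#[C:5][OH:7]`. To get there, O7-C5 forms, C2-C5 breaks and C9-O7 breaks. C9-C2 rises to a double bond. The reacting atoms C2, C5, O7 and C9 close a ring of four atoms at the transition state, and the hydroxyl group as a whole moves from C9 to the cyano carbon.

What would one expect from the structures alone? The forecaster reasoned that a shift of a heavy atom through four centres should be costly because orbital overlap would be poor on both sides at once. It reasoned that two features should soften the cost. The forecaster thought that loss of O7 would leave a cation at C9 stabilised by the lone pairs of the two remaining oxygens, so C9-O7 should be the bond that changes before O7-C5. The forecaster pictured C5 as an electrophilic carbon that the loosened oxygen could add to, and it thought that the cut of C2-C5 would come as the oxygen takes hold. The forecaster concluded that the transition state should be central. The path was expected to run in two stages through one transition state, since an ion-pair-like arrangement would still have to rearrange to products. The barrier was expected to stay high even with both softening features.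

Now the calculation. Conventions for everything below: unless something else is named, an energy here is an electronic energy at B3LYP-D3(BJ)/def2-SVP in the gas phase, and a barrier is counted from the minimum at the reactant end of the path. Also, by bond order is meant the Wiberg bond order in the IAO basis, by charge the IAO charge.

Where does the top of the path lie? The transition state comes at 44% of the stretch of the path in which the bonds change. The thing to look at in the ring there is how O7 sits between C9 and C5, and what C2-C5 looks like: 44% into the stretch of the path in which the bonds change, the electronic energy at B3LYP-D3(BJ)/def2-SVP in the gas phase stands at 66.9 kcal/mol above the minimum at the reactant end of the path; O7-C5 is 1.64 Å long (bond order 0.57), C2-C5 is 1.54 Å long (0.88), C9-O7 is 2.18 Å long (0.22). On the location, the blind forecast that the transition state would be central holds: judged by how far the bond changes have come, the transition state is central.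

How high is that? For the climb the path itself has a barrier of 66.9 kcal/mol in electronic energy above the minimum at the reactant end of the path at B3LYP-D3(BJ)/def2-SVP in the gas phase. A single point on the same geometry comes out as a barrier of 69.8 kcal/mol in electronic energy above the minimum at the reactant end of the path at ωB97M-V/def2-TZVP//B3LYP-D3(BJ)/def2-SVP in the gas phase. As to the height, the blind forecast of 42.0 kcal/mol for the barrier in electronic energy above the minimum at the reactant end of the path at B3LYP-D3(BJ)/def2-SVP in the gas phase lies 24.9 kcal/mol under the calculated value.

Next, look beyond the top, at the carbon-carbon bond to the cyano group, and check where the oxygen now stands: 75% into the stretch of the path in which the bonds change, the electronic energy at B3LYP-D3(BJ)/def2-SVP in the gas phase stands at 57.0 kcal/mol above the minimum at the reactant end of the path; O7-C5 is 1.38 Å long (bond order 0.98), C2-C5 is 1.83 Å long (0.50), C9-O7 is 2.61 Å long (0.03).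

Do the bonds change one after the other? Along the path C2-C5 lags behind O7-C5. The other breaking bond gets the same treatment: along the path C2-C5 lags behind C9-O7. For the pair of bonds at O7, the blind forecast that C9-O7 would change before O7-C5 along the path has the numbers leaning in its favour: they put C9-O7 ahead, though not by enough on every measure for a firm call. Individual markers for that pair, for my own reference: C9-O7 reaches half of its change at 27% of the stretch of the path in which the bonds change, and O7-C5 reaches half of its change at 46% of that stretch. For the cyano bond, C2-C5 reaches half of its change at 74% of that stretch. The cut of C2-C5 thus comes later than the forecaster guessed, trailing the formation of O7-C5 rather than going along with it.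

What about the overall form of the path? The blind forecast that the path would run in two stages holds: the path runs in two stages through a single transition state, with no minimum between them.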